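The question is how high the barrier of the step `C/[CH:7]=[N+:5](/C)[O-:6].c1coc([C:9]#[CH:2])n1>>C[C@H:7]1[N:5](C)[O:6][CH:2]=[C:9]1c1ncco1` stands, and which number that word refers to. In the first reactant, C7 carries a methyl group and a hydrogen and is double-bonded to N5, which bears a second methyl group, a formal positive charge and O6 with its formal negative charge. In the second reactant, the triple bond joins C2, which carries a hydrogen, to C9, which carries the oxazole ring. The step drawn here, read from left to right, is a 1,3-dipolar cycloaddition of a nitrone to an alkyne. C7-C9 forms and O6-C2 forms, and these two new bonds close the five-membered ring of the product. C7-N5 drops to a single bond.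

From the structures, the forecaster reasoned that the alkyne would have to bend strongly. The methyl group on C7 should add a cost at the substituted carbon C9. The oxazole was thought to activate the triple bond only modestly. For the overall change, the forecaster reasoned that trading the triple bond and the carbon-nitrogen double bond for a carbon-carbon double bond and two new single bonds would be strongly exothermic. Conjugation between the new ring and the oxazole should add some stabilization. The weak nitrogen-oxygen bond should take some of it back.

For all that comes next, unless the sentence names something else, read every energy as electronic energy at ωB97M-V/def2-TZVP on geometries from B3LYP-D3(BJ)/def2-SVP in the gas phase and every barrier as measured from the separated molecules. The calculation gives a barrier of 8.6 kcal/mol at ωB97M-V/def2-TZVP//B3LYP-D3(BJ)/def2-SVP in the gas phase, in electronic energy, above the separated molecules. The blind forecast of 17.0 kcal/mol for the barrier in electronic energy above the separated molecules at ωB97M-V/def2-TZVP//B3LYP-D3(BJ)/def2-SVP in the gas phase turned out 8.4 kcal/mol too high.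

Zero-point energy brings the saddle point to a barrier of 10.0 kcal/mol at ωB97M-V/def2-TZVP//B3LYP-D3(BJ)/def2-SVP in the gas phase, in electronic energy with zero-point energy, above the separated molecules. Enthalpy comes next, with a barrier of 9.4 kcal/mol at ωB97M-V/def2-TZVP//B3LYP-D3(BJ)/def2-SVP in the gas phase, in enthalpy, above the separated molecules. Free energy then shows a barrier of 22.9 kcal/mol at ωB97M-V/def2-TZVP//B3LYP-D3(BJ)/def2-SVP in the gas phase, in free energy (harmonic, 1 atm), above the separated molecules.

The treatment of low modes after Grimme places each vibration's entropy between that of a harmonic oscillator and that of a free rotor, closer to the rotor the softer the vibration, while zero-point energy and enthalpy stay harmonic. This treatment yields a barrier of 23.5 kcal/mol at ωB97M-V/def2-TZVP//B3LYP-D3(BJ)/def2-SVP in the gas phase, in free energy (low modes after Grimme, 1 atm), above the separated molecules. The other standard state yields a barrier of 21.0 kcal/mol at ωB97M-V/def2-TZVP//B3LYP-D3(BJ)/def2-SVP in the gas phase, in free energy (harmonic, 1 M), above the separated molecules. With both changes in place, the step has a barrier of 21.6 kcal/mol at ωB97M-V/def2-TZVP//B3LYP-D3(BJ)/def2-SVP in the gas phase, in free energy (low modes after Grimme, 1 M), above the separated molecules.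

Turning to the level of theory, on the geometries optimised at B3LYP-D3(BJ)/def2-SVP, the saddle point's and those of the minima on both sides, the barrier in electronic energy above the separated molecules in the gas phase comes to 3.7 kcal/mol at B3LYP-D3(BJ)/def2-SVP, 3.1 kcal/mol at B3LYP-D3(BJ)/6-31G(d), 4.7 kcal/mol at M06-2X/6-31G(d), 9.6 kcal/mol at ωB97X-D/6-311+G(d,p) and 8.6 kcal/mol at ωB97M-V/def2-TZVP. In electronic energy in the gas phase, the change from B3LYP-D3(BJ)/def2-SVP to B3LYP-D3(BJ)/6-31G(d)//B3LYP-D3(BJ)/def2-SVP moves the barrier, counted from the separated molecules, by 0.6 kcal/mol: the two values count as about the same. In electronic energy in the gas phase, the change from B3LYP-D3(BJ)/def2-SVP to ωB97X-D/6-311+G(d,p)//B3LYP-D3(BJ)/def2-SVP raises the barrier, counted from the separated molecules, by 5.9 kcal/mol.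

The step leads to a -48.0 kcal/mol reaction energy at ωB97M-V/def2-TZVP//B3LYP-D3(BJ)/def2-SVP in the gas phase, in electronic energy, between the minima at the two ends of the path. The geometry's own level has a -46.3 kcal/mol reaction energy at B3LYP-D3(BJ)/def2-SVP in the gas phase, in electronic energy, between the minima at the two ends of the path. The separated molecules show a -55.4 kcal/mol reaction energy at ωB97M-V/def2-TZVP//B3LYP-D3(BJ)/def2-SVP in the gas phase, in electronic energy, between the separate, relaxed molecules of the two sides. The blind forecast of -40.0 kcal/mol for the reaction energy in electronic energy between the separate, relaxed molecules of the two sides at ωB97M-V/def2-TZVP//B3LYP-D3(BJ)/def2-SVP in the gas phase turned out 15.4 kcal/mol too high.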